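Question: how do the two molecules of `Fc1c(F)c(F)c([N:8]=[N+:4]=[N-:5])c(F)c1F.COC(=O)C[C:9]#[CH:1]>>COC(=O)C[c:9]1[n:5][n:4][n:8](-c2c(F)c(F)c(F)c(F)c2F)[cH:1]1` join, and how high is the barrier?

N8 carries the pentafluorophenyl ring, N5 is the terminal nitrogen of the azide, and N4 stands between them. C1 is the alkyne carbon that bears hydrogen, and C9 bears the methylene group that leads to the methyl ester. Partner A is `[N-:5]=[N+:4]=[N:8]c1c(F)c(F)c(F)c(F)c1F`, which bears N4, N5 and N8, and partner B is `[CH:1]#[C:9]CC(=O)OC`, which bears C1 and C9. The step drawn here, read from left to right, is a 1,3-dipolar cycloaddition of an azide to an alkyne. Two bonds form, N8-C1 and N5-C9. The product as drawn carries a five-membered ring.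

From the structures one would expect the azide to bend and the alkyne to distort from linearity on the way to the saddle point. The forecaster judged the alkyne to be close to a plain alkyl-substituted one. It reasoned that the electron-poor aryl group should lower the empty orbital of the azide and reduce the barrier somewhat. The forecaster judged N5 to be the more reactive end of the azide, with the larger share of that orbital. N8 was thought to lag through conjugation to the ring and shielding by it. It expected N5-C9 to be further along than N8-C1 and the shorter of the two.

Now the saddle point, which has a single imaginary frequency of 375i cm-1. Its geometry shows 2.22 Å for N8-C1 and 2.10 Å for N5-C9 at the transition state. As to the bond that reaches the hydrogen-bearing carbon, the forecast of 2.26 Å for N8-C1 turned out 0.04 Å too long, which counts as a hit. The forecast of 2.18 Å for N5-C9 turned out 0.08 Å too long, which counts as a hit.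

How far have the bonds come at this geometry? The bond orders are of Wiberg's kind, in the IAO basis and the charges are IAO charges, at B3LYP-D3(BJ)/def2-SVP. N8-C1 has covered 22% of the way to its product bond order at the transition state, and N5-C9 has covered 25% of the way to its product bond order. The calculation assigns the step a synchronicity of 0.93 at the transition state. The blind forecast that N5-C9 would be further along than N8-C1 at the transition state does not hold: at the transition state, N5-C9 and N8-C1 are about equally far along. Inside the two partners the optimised structure has N4-N5 with a bond order of 2.11 at the transition state and C1-C9 with a bond order of 2.52. The transition state is early, and along the path the bonds change in one stage.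

Energies come next. Energies are given in enthalpy at ωB97M-V/def2-TZVP//B3LYP-D3(BJ)/def2-SVP in the gas phase and a barrier is counted from the separated molecules, unless something else is named.

What does it cost to bend each partner into shape? The electronic distortion energy of partner A at B3LYP-D3(BJ)/def2-SVP in the gas phase, 19.8 kcal/mol, is larger than that of partner B, 7.6 kcal/mol. Against this cost stands an electronic interaction energy of -15.9 kcal/mol between the two distorted partners at the transition state at B3LYP-D3(BJ)/def2-SVP in the gas phase.

How high is the climb from the separated molecules? The calculation arrives at a barrier of 17.9 kcal/mol in enthalpy above the separated molecules at ωB97M-V/def2-TZVP//B3LYP-D3(BJ)/def2-SVP in the gas phase. The blind forecast of 23.0 kcal/mol for the barrier in enthalpy above the separated molecules at ωB97M-V/def2-TZVP//B3LYP-D3(BJ)/def2-SVP in the gas phase turned out 5.1 kcal/mol too high.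

Where does the step end? The triazole product lies at a reaction energy of -70.0 kcal/mol in enthalpy between the separate, relaxed molecules of the two sides at ωB97M-V/def2-TZVP//B3LYP-D3(BJ)/def2-SVP in the gas phase.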